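Which bonds have to be made and broken, and between which named atoms? You read that off the reaction as drawn: `COC(OC)[C@@H:1]1[CH:7]=[CH:8][CH2:3][CH:9]=[CH:2]1>>COC(OC)[c:1]1[cH:7][cH:8][cH:3][cH:9][cH:2]1.[H][H]`. The step drawn here, read from left to right, is a loss of dihydrogen from a cyclohexa-1,4-diene to an arene.

Take the left-hand side. You have a six-membered ring, and you can read it round by its labels: C1, C7, C8, C3, C9, C2, and back to C1. Where are the double bonds? They are C7-C8 and C9-C2. C1 and C3 are the two ring carbons outside any double bond. C1 is bonded to C7 and C2, and C3 is bonded to C8 and C9, which joins each of them to one end of both double bonds. Count the ring atoms between C1 and C3: you find two on either path, and that places them opposite each other in the ring.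

What sits on these two carbons? C1 carries H1 and a dimethoxymethyl group, which is one carbon with two methoxy groups and a hydrogen of its own. C3 carries H3 and a second hydrogen. C7, C8, C9 and C2 carry one hydrogen each.

Now the changes. Two bonds break: H1-C1 and C3-H3. One bond forms: H1-H3, and this new bond makes up the second product, dihydrogen, a molecule of its own. What happens inside the ring? Four bonds are drawn single on the left: C1-C7, C1-C2, C8-C3 and C3-C9. Each of them gains double-bond character. C7-C8 and C9-C2 are drawn double on the left and as arene ring bonds on the right. The dimethoxymethyl group has no bond on the list of changes.

And what is new on the right? You have an arene ring of six carbons, in which C1 bears the dimethoxymethyl group and no hydrogen, and C3 bears one hydrogen.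

Both barriers count from the reactant at its lowest located minimum, at B3LYP-D3(BJ)/def2-SVP, with geometries and harmonic frequencies of that level, as an ideal gas at 298.15 K and 1 atm; in this class one molecule passes through the saddle point. A Gibbs free energy of activation adds to the electronic barrier the changes in zero-point energy, thermal enthalpy and, times minus the temperature, entropy. In electronic energy 46.1 kcal/mol, in free energy 42.0 kcal/mol: this reaction's correction comes to -4.1 kcal/mol. 74 reactions counted for the class: a median correction of -4.0 kcal/mol, four in five between -4.3 kcal/mol and -3.5 kcal/mol; here it lies inside that range. Taking 4.0 kcal/mol off the electronic barrier of each of these reactions gave the one in free energy to within 0.5 kcal/mol in at least four cases in five: the margin to keep. Here: 42.1 kcal/mol with the median correction, 42.0 kcal/mol by the calculation: 0.1 kcal/mol apart, inside the margin.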